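I start with the bonds of this step: `c1cc([C+]([CH:8]=[CH2:5])[CH:2]=[CH2:9])co1>>c1cc(C2=[CH:2][CH2:9][CH2:5][CH+:8]2)co1`. One bond has to form, C5-C9. C5-C8 drops to a single bond. C2-C9 drops to a single bond. As drawn, from left to right, this step is a 4 pi electrocyclic ring closure of a pentadienyl cation.

What sits on the reacting atoms? C5 and C9 are the two methylene ends, so the ends of the two vinyl arms have to meet. C8 and C2 each carry one hydrogen and link to the cationic carbon. That carbon bears the furan ring. The furan ring is drawn alike on both sides, and I leave it there. The product's new carbocycle has five ring atoms. In the product the formal charge stands on C8, and C2 is double-bonded to the carbon that bears the furan.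

That settles the drawing. Now I list what stays open. How close do the methylene ends get at the saddle point? Where does that point lie between the two ends of the path? How high is the climb, and where does the step end?

I take the distance now. The transition state has a single imaginary frequency of 448i cm-1 and a C5-C9 distance of 2.11 Å at the transition state. The finished bond has a C5-C9 distance of 1.53 Å at the product end of the path.

Distance alone is not enough for me, so I turn to the bonds. The charges are IAO charges and the bond orders are of Wiberg's kind, in the IAO basis, at B3LYP-D3(BJ)/def2-SVP. How far has the new bond come? C5-C9 has covered 41% of the way to its product bond order at the transition state. And do the drawn double bonds keep pace? The bonds in play show C5-C9 with a bond order of 0.44, C5-C8 with a bond order of 1.45 and C2-C9 with a bond order of 1.44.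

Does either methylene end take up charge on the way? C5 carries -0.16 e on C5 at the reactant end of the path, then -0.18 e on C5 at the transition state. C9 carries -0.16 e on C9 at the reactant end of the path, then -0.18 e on C9 at the transition state.

Now the place on the path. The saddle point is central. The path has a single stage.

That leaves the energy. The level is ωB97M-V/def2-TZVP//B3LYP-D3(BJ)/def2-SVP in the gas phase and the energies are given in free energy (harmonic, 1 M), unless something else is named; a barrier is counted from the reactant at its lowest located minimum. The climb comes out as a barrier of 14.2 kcal/mol in free energy (harmonic, 1 M) above the reactant at its lowest located minimum at ωB97M-V/def2-TZVP//B3LYP-D3(BJ)/def2-SVP in the gas phase. The step closes with a -10.1 kcal/mol reaction energy in free energy (harmonic, 1 M) between the separate, relaxed molecules of the two sides at ωB97M-V/def2-TZVP//B3LYP-D3(BJ)/def2-SVP in the gas phase.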